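The forecaster could see the structures of both sides of the step, the bonds that change, the level and the medium; it could see no number from the calculation. The step as drawn is `BrC(=C)C(=O)N[c:5]1[cH:2][c:4](ccc1)/C=C/C(Nc1cc(c(OC)cc1)OC)=O.[CH3:7]>>N(c1ccc(c(OC)c1)OC)C(=O)/C=C/[C:4]1=CC=C[C:5]([C@@H:2]1[CH3:7])NC(=O)C(Br)=C`. The change drawn is an attack of a small carbon radical on a ring carbon of a six-membered aromatic ring. In the substrate, C2 is a ring carbon that carries a hydrogen and stands between C4 and C5. C4 bears the unsaturated amide side chain, and C5 bears the nitrogen of the bromoalkene amide. On the product side, the methyl radical is joined to C2 through the new bond C2-C7, and the unpaired electron is drawn on C5.

The forecaster reasoned that the addition would cost the ring its aromatic stabilization and that the new bond would repay this cost only in part. It expected a real barrier on those terms. The forecaster expected the unpaired electron of the adduct to sit largely on C4, on C5 and on the carbon para to C2. At C4 the spin should spread into the side chain toward the carbonyl group. At C5 the nitrogen lone pair should offer further stabilization. Both effects should lower the barrier relative to plain benzene. Only part of that gain should reach an early transition state. The small methyl radical should meet little penalty from the flanking groups. The forecaster pictured the forming bond as long at such a transition state, well beyond a normal single bond. It concluded with one figure for the barrier and one for C2-C7.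

As for the calculated values, the zero is the separated molecules, with gas-phase electronic energy. The neural network potential OrbMol v2 yielded the coordinates and energies.

For the addition of the methyl radical to C2, the computation gives a barrier of 6.1 kcal/mol. The blind guess of 7.5 kcal/mol for the barrier turned out 1.4 kcal/mol too high. The step as a whole has a -22.4 kcal/mol reaction energy, between the isolated, relaxed molecules of both sides. At this level, the guess that the new bond would repay the lost aromatic stabilization only in part did not hold. One initial conformer lies behind the barrier.

The geometry comes next, beginning with the ring. In the drawn product, C5-C2 and C4-C2 drop to single bonds. The two ring bonds at C2 show a C5-C2 length of 1.39 Å at the reactant end and a C4-C2 distance of 1.39 Å at the start of the path. Then come a C5-C2 distance of 1.42 Å at the saddle and a C4-C2 distance of 1.41 Å at the transition state. Then come a C5-C2 distance of 1.51 Å in the path's last minimum and a C4-C2 distance of 1.51 Å in the path's last minimum. The new bond shows C2-C7 of length 1.55 Å at the path's end. Against that stands a C2-C7 distance of 2.26 Å in the transition state. The forecast of 2.28 Å for C2-C7 proved 0.02 Å too long. The potential approximates ωB97M-V with def2-TZVPD. To agree with DFT on like steps, the energy of the separated reactants was raised by four tenths of a kcal/mol.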